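On seeing `[CH2:8]=[CH:1][N:4]=[C:9]=[NH:6]` drawn beside `[C-:9]1=[N+:4]=[CH:1][CH2:8][NH:6]1`, the forecaster thought of a ring closure. The drawn structures show that much directly: C8, the end carbon of the vinyl group, becomes joined to N6, the nitrogen that carries the hydrogen, and the product is a ring of five atoms with a formal negative charge on C9 and a formal positive charge on N4. The forecaster reasoned that both ends of the new bond would be nucleophilic, so that a simple polar addition should be ruled out. It pictured a cyclization of six electrons over the five atoms N6, C9, N4, C1 and C8, in which the pi electrons should rearrange as the new sigma bond appears. The forecaster judged that a charged ring holding a bent cumulene should lie above the open chain in energy. A transition state of a product-like kind was therefore expected, with the two ends of the new bond already close. The forecaster argued that bending the straight carbodiimide into a ring should cost energy, and that no group present would help at C8 or at C9. The barrier was accordingly expected to be large.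

The geometry comes first. The optimised saddle point has the reacting atoms in a ring of five atoms, and it shows C8-N6 measuring 2.03 Å at the transition state, to be set against C8-N6 measuring 1.46 Å at the product end of the path. On this distance, the blind forecast of 1.85 Å for C8-N6 at the transition state came out 0.18 Å too short.

How far the electrons have moved is the next question, and a convention is needed to answer it: by bond order is meant the Wiberg bond order in the IAO basis, by charge the IAO charge, at B3LYP-D3(BJ)/def2-SVP. For the new bond the calculation finds a C8-N6 bond order of 0.47 at the transition state, and C8-N6 has covered 45% of the way to its product bond order. Around the rest of the ring stand an N6-C9 bond order of 1.88, an N4-C9 bond order of 1.38 and a C1-C8 bond order of 1.34. The remaining link of the chain has a C1-N4 bond order of 1.52. Along the path the bonds change in one stage. The charges at the two ends of the new bond can be followed as well. The nitrogen appears as N6 with a charge of -0.44 e at the reactant end of the path and as N6 with a charge of -0.28 e at the transition state. The carbon appears as C8 with a charge of -0.32 e at the reactant end of the path and as C8 with a charge of -0.30 e at the transition state. Regarding the place of the saddle point along the path, the blind forecast that the transition state would be late does not hold: the saddle point is central.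

The energies remain, and they too need their convention: unless something else is named, an energy here is an electronic energy at M06-2X/def2-TZVP on geometries from B3LYP-D3(BJ)/def2-SVP in the gas phase, and a barrier is counted from the minimum at the reactant end of the path. Between ring and open chain the computed result is a reaction energy in electronic energy between the minima at the two ends of the path at M06-2X/def2-TZVP//B3LYP-D3(BJ)/def2-SVP in the gas phase that comes to 27.0 kcal/mol. The climb to the saddle point comes out as a barrier of 61.7 kcal/mol in electronic energy above the minimum at the reactant end of the path at M06-2X/def2-TZVP//B3LYP-D3(BJ)/def2-SVP in the gas phase. The blind forecast of 38.0 kcal/mol for the barrier in electronic energy above the minimum at the reactant end of the path at M06-2X/def2-TZVP//B3LYP-D3(BJ)/def2-SVP in the gas phase came out 23.7 kcal/mol too low.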